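The groups next to the metal open this case, in a ruthenium hydride complex with its pincer, paired with a benzofuran aldehyde that carries a bridged bicyclic amine: `C1=C(c2cc3cccc([CH:1]=[O:3])c3o2)C2CCN1CC2.[RuH2:4]<-1<-2(<-[P](C)(C)CC[NH:6]2CC[P]1(C)C)<-[C-]#[O+]>>C1=C(c2cc3cccc([CH2:1][O-:3])c3o2)C2CCN1CC2.[RuH+:4]<-1<-2(<-[NH:6](CC[P]2(C)C)CC[P]1(C)C)<-[C-]#[O+]`

In the starting complex Ru4 holds carbon monoxide and an amine pincer with two dimethylphosphino arms. Beside these groups, Ru4 holds H4 and a further hydride, and N6 of the pincer bears H6. OrbMol v2 (a neural network potential) supplied both geometries and energies. An arrow in the drawing is a bond whose two electrons come from the ligand. On the partner, the aldehyde group C1-O3 sits on the benzene ring of the benzofuran, and the furan ring holds the bicyclic amine, whose cage contains an alkene. In kind, the step is a hydride transfer from ruthenium to a carbonyl carbon, which gives an ion pair. As the drawing has it, C1-H4 forms, and Ru4-H4 breaks. The end form places H4 on C1, keeps O3 on C1 with a negative charge, and puts a positive charge on Ru4. The benzofuran, the cage amine and the carbon monoxide stay as drawn.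

The drawing leaves several matters open. How do the partners stand in the reactant form? At the start the two drawn molecules make up one complex. Does H4 part from Ru4 in the product form? At the end H4 still bridges to Ru4, a contact that is not drawn. What becomes of H6 on N6? H6 stays on N6, and at the end it holds O3 in an ion pair, and its own move was not followed. Which distances describe the reactant form and the product form? No bond lengths are given for the start and the end, as too few were checked.

How far has H4 travelled at the transition state? C1-H4 stands at 1.65 Å at the saddle point. At the saddle point Ru4-H4 is 1.74 Å. The angle Ru4-H4-C1 is 150° at the transition state. What happens around O3 at that point? At the saddle point O3-C1 is 1.24 Å. At the saddle point O3···H6 is 1.78 Å. At the saddle point N6-H6 reads 1.03 Å. The angle N6-H6-O3 is 165° at the saddle point. How does N6 sit on the metal there? Ru4-N6 is 2.18 Å at the transition state.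

OrbMol v2 approximates ωB97M-V/def2-TZVPD; a small network trained at that level on like steps corrected the electronic energies. What does this passage cost in energy? The zero is the starting form, with gas-phase electronic energy. The step crosses a saddle point 2.8 kcal/mol above the start. One arrangement and conformer of the partners was followed, and a lower one may exist. The profile also carries 4.2 kcal/mol for the reverse step. Counted from the start, the final form is 1.4 kcal/mol lower. What weight do these energies carry? One barrier of the step, forward or back, lies near the error of the method. Zero-point energy is missing from the electronic energies, while a hydrogen moves in this step. Just this one step of the cycle was computed.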